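`c1ccc([C:6]2=[CH:9][CH:3]=[CH:2][C@H:5]2[SiH3:8])nc1>>c1ccc([C:6]2([SiH3:8])[CH:5]=[CH:2][CH:3]=[CH:9]2)nc1`

`CO[C:6]1=[CH:9][CH:3]=[CH:2][C@@H:5]1[SiH3:8]>>CO[C:6]1([SiH3:8])[CH:9]=[CH:3][CH:2]=[CH:5]1`

The two reactions shown share their class: either one, taken from left to right as drawn, is a [1,5]-sigmatropic shift of a silyl group around a cyclopentadiene ring.

The 2-pyridyl member and the methoxy member differ in one group: the 2-pyridyl member carries a 2-pyridyl ring, bonded through the ring carbon next to its nitrogen, and the methoxy member carries a methoxy group, bonded through oxygen. The left-hand side of each reaction is a cyclopentadiene with its saturated ring atom at C5, which bears a hydrogen and the silyl group with silicon atom Si8. The right-hand side of each reaction is a cyclopentadiene with its saturated ring atom at C6, which bears the silyl group and the varied group. The right-hand side has the new Si8-C6 bond, and the Si8-C5 bond is gone. C5-C2 and C9-C3 rise to double bonds, while C6-C9 and C3-C2 drop to single bonds. The varied group sits on C6 on both sides, so it stands on an atom whose bonds change. On the left-hand side, this atom is next to C5, the carbon that holds silicon. On the right-hand side, the varied group and the silyl group share C6.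

One definition serves both members: right-hand side less left-hand side, taken between the reactant and the product, each at its lowest located minimum; the four reaction energies are electronic energies, computed for the gas phase; which member has the lower, that is the more negative, reaction energy is said only for differences above 1.0 kcal/mol; the same structures, those optimised at B3LYP-D3(BJ)/def2-SVP, are used at both levels.

For the reaction energy at B3LYP/def2-SVP the calculation returns 7.5 kcal/mol for the 2-pyridyl member and 15.9 kcal/mol for the methoxy member, so that the 2-pyridyl member lies 8.4 kcal/mol lower.

At B3LYP-D3(BJ)/def2-SVP the reaction energy of the 2-pyridyl member is 6.5 kcal/mol and that of the methoxy member 14.8 kcal/mol: the 2-pyridyl member is lower in reaction energy by 8.3 kcal/mol.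

The difference, the methoxy member's reaction energy less the 2-pyridyl member's, is what a formal exchange would cost or give: the methoxy member's reaction forwards together with the 2-pyridyl member's backwards.

From B3LYP/def2-SVP to B3LYP-D3(BJ)/def2-SVP, -1.0 kcal/mol is the shift of the 2-pyridyl member's reaction energy and -1.1 kcal/mol that of the methoxy member's; with its sign, the difference is +8.4 kcal/mol before and +8.3 kcal/mol after the change, 0.1 kcal/mol apart.

For this class the count runs over 132 pairs, which draw on 107 reactions: by size, reaction energies shift by 1.1 kcal/mol in the median and differences change by 0.5 kcal/mol; eight in ten differences change by no more than 0.9 kcal/mol; for the 94 pairs that can be ranked at B3LYP/def2-SVP, the ranking at B3LYP-D3(BJ)/def2-SVP is the same in 90, reversed in none and too close to call in 4; this pair was itself counted.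

If the pair is a new one of this class, the difference at B3LYP-D3(BJ)/def2-SVP can be put equal to the one at B3LYP/def2-SVP, a rule that is off by 0.9 kcal/mol or less eight times out of ten; the lower member stays the lower in 90 of 94 pairs that can be ranked; for a single reaction energy the median shift is 1.1 kcal/mol, two times the difference's 0.5 kcal/mol or more; agreement between the two settings is counted; the accuracy of either level is a separate matter.

Held against that rule, this pair's difference changes by 0.1 kcal/mol, within the rule's 0.9 kcal/mol; the ranking is the same both times: the 2-pyridyl member lies lower at B3LYP/def2-SVP and at B3LYP-D3(BJ)/def2-SVP.

How often such an estimate holds was counted on some computed cases of the class; for further cases it may hold less often.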